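Note to self: start with the ring of atoms in which the bonds change, and read it off the reaction as drawn: `CC[C:6]#[N+:5][O-:1].C/[CH:2]=[CH:4]/C=O>>CC[C:6]1=[N:5][O:1][C@H:4](C=O)[C@H:2]1C`. At the saddle point the reacting atoms form a ring of five atoms, which run O1, N5, C6, C2, C4 and back to O1. Three of these come from the first molecule, `CCC#[N+][O-]`, and the other two, C2 and C4, come from `C/C=C/C=O`, which is crotonaldehyde. The step drawn here, read from left to right, is a 1,3-dipolar cycloaddition of a nitrile oxide to an alkene.

Take the nitrile oxide first. C6 is triple-bonded to N5, and N5 is single-bonded to O1. N5 carries the formal plus charge and O1 the formal minus charge. C6 has no hydrogen, and its one substituent is an ethyl group, attached through its methylene carbon.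

Now the alkene. C2 and C4 share the double bond, and each carries one hydrogen. C2 bears a methyl group. C4 bears the aldehyde group, so the carbonyl carbon stands right next to C4.

Two bonds form, and the pairing can be read straight off the product. C6-C2 forms, joining the ethyl-bearing carbon of the nitrile oxide to the methyl-bearing carbon of the alkene. O1-C4 forms, joining the oxygen to the carbon that bears the aldehyde group. No bond is drawn as broken. C6-N5 drops to a double bond, and C2-C4 drops to a single bond. N5-O1 is drawn single on both sides, and the formal charges on N5 and O1 are gone in the product.

The product, `CC[C:6]1=[N:5][O:1][C@H:4](C=O)[C@H:2]1C`, is a five-membered ring with O1 and N5 as neighbours, and its one ring double bond is C6-N5. Every carbon of that ring carries one group: the ethyl group on C6, the methyl group on C2, the aldehyde group on C4. None of these three groups has a bond that changes in this step. C2 and C4 each keep one hydrogen, and both are drawn as stereocentres in the product.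

At B3LYP-D3(BJ)/def2-SVP in the gas phase: electronic energies, counted from the complex of the two partners; a bond's progress is the share made of its change in Wiberg bond order between the path's two ends. 14.2 kcal/mol is the barrier, -29.8 kcal/mol the reaction energy. At the saddle point C6-C2 measures 2.09 Å (bond order 0.36) and O1-C4 measures 2.39 Å (bond order 0.19). 28%: so far, on the mean, the two forming bonds have come at the saddle point; over 1,461 steps of the class, computed alike, the median is 26%, and the middle eight tenths run from 21% to 31%: this step lies inside that span. Cut in two at their median reaction energy, -34.6 kcal/mol, these steps part so: the more downhill half has its saddle points at a median of 24%, the other half at 29%: in this class the bonds have come less far at the saddle points of the more downhill steps; this step is of the less downhill half. Its class beside two others computed alike, in the order of their median reaction energies; each gives that median and the median of how far the bonds have come at the saddle points: this step's class, 1,461 steps: -34.6 kcal/mol, 26%; a [3,3]-sigmatropic rearrangement of an allylic cyanate or thiocyanate to an isocyanate or isothiocyanate, 162 steps: -29.8 kcal/mol, 38%; a 1,3-shift of a silyl group from nitrogen to oxygen, 46 steps: +9.2 kcal/mol, 51%. In this step's class the bonds have come within 5 points of the class's median in eight of ten or more of the steps: so much to allow for on a next step of the class; less far the more downhill that next step is. For steps of this kind the more reliable ωB97M-V/def2-TZVP puts the reaction energy about 10 kcal/mol lower than B3LYP-D3(BJ)/def2-SVP does, which would make it about -40 kcal/mol for this step. At ωB97M-V/def2-TZVP the median reaction energy for this step's class would be about -45 kcal/mol in place of -34.6 kcal/mol.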